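Start with what sits around the reacting atoms. In methanol, `[OH:1][CH3:3]`, the carbon C3 carries the hydroxyl oxygen O1 and the hydrogen H3, and O1 carries the hydrogen H1. In the vinyl hydroperoxide, `C=[CH:6][O:8]O`, the carbon C6 is one end of a carbon-carbon double bond and holds the peroxide oxygen O8, which in turn is bonded to a hydroxyl group.

The products are formaldehyde `[CH2:3]=[O:1]`, hydrogen peroxide `O[OH:8]` and ethene `C=[CH2:6]`. To get there, methanol hands over both of its named hydrogens. The bond C3-H3 breaks and H3-C6 forms, which puts a hydrogen on the vinyl carbon. The bond O1-H1 breaks and H1-O8 forms, which completes the hydrogen peroxide. The bond C6-O8 breaks, so the peroxide part is set free from the vinyl group. What remains of methanol is C3 and O1, and C3-O1 rises to a double bond. At the saddle point the reacting atoms O1, H1, O8, C6, H3 and C3 make up a ring of six atoms.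

Three bonds break and two form in a single step between two closed-shell molecules. How high is the barrier for such an exchange? And how much does the number depend on the level at which it is evaluated? The saddle point and the minima on both sides were optimised at B3LYP-D3(BJ)/def2-SVP, and the other levels are single points on those geometries.

A word on conventions comes before any energy: unless something else is named, an energy here is an electronic energy at B3LYP-D3(BJ)/def2-SVP in the gas phase, and a barrier is counted from the separated molecules.

For the climb from methanol and the hydroperoxide to the six-membered saddle point, on the geometries optimised at B3LYP-D3(BJ)/def2-SVP, the saddle point's and those of the minima on both sides, the barrier in electronic energy above the separated molecules in the gas phase comes to 64.8 kcal/mol at B3LYP-D3(BJ)/def2-SVP, 69.0 kcal/mol at B3LYP/def2-SVP and 78.2 kcal/mol at ωB97M-V/def2-TZVP.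

The energy balance of the step is a separate matter. At the geometry's own level the calculation finds a reaction energy of 18.6 kcal/mol in electronic energy between the separate, relaxed molecules of the two sides at B3LYP-D3(BJ)/def2-SVP in the gas phase. With the correction term left out, the result is a reaction energy of 16.7 kcal/mol in electronic energy between the separate, relaxed molecules of the two sides at B3LYP/def2-SVP//B3LYP-D3(BJ)/def2-SVP in the gas phase. The third level yields a reaction energy of 16.0 kcal/mol in electronic energy between the separate, relaxed molecules of the two sides at ωB97M-V/def2-TZVP//B3LYP-D3(BJ)/def2-SVP in the gas phase.

Now the barrier differences, set against the geometry's own level and taken in the same order. In electronic energy in the gas phase, the change from B3LYP-D3(BJ)/def2-SVP to B3LYP/def2-SVP//B3LYP-D3(BJ)/def2-SVP raises the barrier, counted from the separated molecules, by 4.2 kcal/mol. In electronic energy in the gas phase, the change from B3LYP-D3(BJ)/def2-SVP to ωB97M-V/def2-TZVP//B3LYP-D3(BJ)/def2-SVP raises the barrier, counted from the separated molecules, by 13.3 kcal/mol.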